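In `Cl[C:9]#[N+:7][O-:1].C1C[C:8](=[O:3])C1>>Cl[C:9]1=[N:7][O:1][C:8]2(CCC2)[O:3]1`, a chlorine atom sits on C9, which is triply bonded to N7; N7 carries the formal positive charge and holds O1, which carries the formal negative charge. On the other side, C8 is a carbonyl carbon flanked by two methylene groups, and O3 is doubly bonded to it and bears nothing else.

As drawn, from left to right, this step is a 1,3-dipolar cycloaddition of a nitrile oxide to a carbonyl group.

What is each molecule? `[O-:1][N+:7]#[C:9]Cl` is the nitrile oxide, with C9 as its carbon end, O1 as its oxygen end and N7 between them. `[O:3]=[C:8]1CCC1` is cyclobutanone, a ring of four carbons that includes C8; the other three ring carbons bear hydrogen and nothing else.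

Which new bonds join the two molecules? There are two. C9-O3 forms between the carbon end of the nitrile oxide and the carbonyl oxygen, and O1-C8 forms between its oxygen end and the carbonyl carbon.

What becomes of the bonds already present? C9-N7 drops to a double bond, and O3-C8 drops to a single bond. The formal charges on N7 and O1 are absent from the right-hand side.

What is new in the product `Cl[C:9]1=[N:7][O:1][C:8]2(CCC2)[O:3]1`? It holds a five-membered ring of C9, N7, O1, C8 and O3. This ring shares C8 with the four-membered ring, so C8 is a spiro atom that now bears two oxygens. C9 keeps its chlorine and now bears O3 as well.

On geometries from B3LYP-D3(BJ)/def2-SVP throughout: electronic energies in the gas phase, with barriers from the separated molecules.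

Between B3LYP/def2-SVP and B3LYP-D3(BJ)/def2-SVP this step's barrier moves by -5.1 kcal/mol: from 13.5 kcal/mol to 8.4 kcal/mol.

The 42 steps of its class computed alike show -5.4 kcal/mol in the median for that change, eight of ten between -6.5 kcal/mol and -4.8 kcal/mol: this step lies inside that span.

Add the class's median to a barrier at B3LYP/def2-SVP: in eight of ten or more of these steps the sum lay within 1.1 kcal/mol of the barrier at B3LYP-D3(BJ)/def2-SVP; on a next step of the class allow for as much.

For this step too the sum came within the allowance: 8.1 kcal/mol, 0.3 kcal/mol from its barrier at B3LYP-D3(BJ)/def2-SVP; without the median added the miss is 5.1 kcal/mol; this step is one of the 42 steps counted.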